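Available to the forecaster were the drawn reaction `C[C@@H:7]([C:5](C1CC1)=[O:6])[Si:8](C)(C)C>>C/[CH:7]=[C:5](\C1CC1)[O:6][Si:8](C)(C)C`, the bonds that change, the level and the medium; closed to it was every number of the calculation. As drawn, from left to right, this step is a 1,3-shift of a silyl group from carbon to oxygen. In the reactant, Si8 carries three methyl groups and is bonded to C7. C7 also bears a methyl group and is joined to the carbonyl carbon C5, and C5 carries O6 and a cyclopropyl ring. On going to the product, Si8-C7 breaks and Si8-O6 forms. C5-O6 drops to a single bond, and C7-C5 rises to a double bond, which gives a silyl enol ether.

The forecaster pictured silicon travelling across a short arc from C7 to O6. It reasoned that silicon would be trigonal bipyramidal on that arc, with the departing carbon and the arriving oxygen in the apical positions and the three methyl groups spanning the equator, but this placement is mistaken: C5 holds C7 and O6 on the same side of silicon, so they cannot both be apical. The forecaster argued that this hypervalent arrangement would make the shift feasible for silicon. The methyl group on C7 should support the developing double bond and the partial carbanionic character at C7 as silicon leaves. The cyclopropyl ring on C5 should donate into the carbonyl carbon and leave the approach of silicon to oxygen open. The forecaster judged the methyl groups on silicon small enough to stay out of the way. The forecaster concluded that this help would go only some way, and that the need to bend the carbonyl framework would still leave a barrier to climb. The silicon-carbon bond should be stretched beyond its normal length, and the forming silicon-oxygen bond should still stand clear of its finished length. The forecaster assumed a comparable degree of completion for the two, so the transition state should lie centrally along the path.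

For the energies of the step, energies are given in free energy (low modes after Grimme, 1 M) at ωB97M-V/def2-TZVP//B3LYP-D3(BJ)/def2-SVP in the gas phase, unless something else is named, and a barrier is counted from the minimum at the reactant end of the path. The step as drawn carries a reaction energy of -10.2 kcal/mol in free energy (low modes after Grimme, 1 M) between the minima at the two ends of the path at ωB97M-V/def2-TZVP//B3LYP-D3(BJ)/def2-SVP in the gas phase. In the calculation the climb comes out as a 26.8 kcal/mol barrier in free energy (low modes after Grimme, 1 M) above the minimum at the reactant end of the path at ωB97M-V/def2-TZVP//B3LYP-D3(BJ)/def2-SVP in the gas phase. The blind forecast of 31.0 kcal/mol for the barrier in free energy (low modes after Grimme, 1 M) above the minimum at the reactant end of the path at ωB97M-V/def2-TZVP//B3LYP-D3(BJ)/def2-SVP in the gas phase was 4.2 kcal/mol too high.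

The bond being broken enters as Si8-C7 measuring 1.93 Å at the reactant end of the path, and the optimised structure shows Si8-C7 measuring 2.29 Å at the transition state. The forecast of 2.30 Å for Si8-C7 was 0.01 Å too long, which counts as a hit. The bond being made ends as Si8-O6 measuring 1.69 Å at the product end of the path, against Si8-O6 measuring 1.97 Å at the transition state. The forecast of 2.05 Å for Si8-O6 was 0.08 Å too long, which counts as a hit.

Charges are IAO charges and bond orders are Wiberg bond orders in the IAO basis, at B3LYP-D3(BJ)/def2-SVP. How far have the bonds come? The two bonds to silicon stand as Si8-O6 with a bond order of 0.41 at the transition state and Si8-C7 with a bond order of 0.35. The carbon-oxygen framework shows C7-C5 with a bond order of 1.37 and C5-O6 with a bond order of 1.31. Si8-O6 has made 53% of its change in bond order, and Si8-C7 has made 56% of its change in bond order. The two forming and breaking bonds have made 55% of their change in bond order on average. The calculation also reports a synchronicity of 0.97 at the transition state. Si8-C7 and Si8-O6 are about equally far along at the transition state. Along the path the bonds change in one stage. The blind forecast that the transition state would be central holds: the transition state is central.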